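The forecaster saw the structures, the bonds that change, the level, the medium and what was asked, but it saw no number of the calculation. The step as drawn is `c1coc(-[c:9]2[c:7]([O:3][CH2:5][CH:1]=[CH2:2])[cH:12]c[cH:6][cH:8]2)n1>>C1=[CH:12][C:7](=[O:3])[C@@:9](c2ncco2)([CH2:2][CH:1]=[CH2:5])[CH:8]=[CH:6]1`. The step drawn here, read from left to right, is a Claisen-type [3,3]-sigmatropic rearrangement of an allyl vinyl or allyl aryl ether, sulfide or amine.

In the reactant, O3 links the ring carbon C7 to the allyl methylene carbon C5, and C1 and C2 are the two alkene carbons of the same allyl unit. The ring carbon C9 stands next to C7 and bears the oxazole ring. O3-C5 breaks and C9-C2 forms. C7-O3 rises to a double bond, and so does C5-C1, while C1-C2 drops to a single bond. Inside the ring, C9-C7, C8-C9 and C7-C12 each drop to a single bond as drawn, and C6-C8 rises to a double bond. The drawn product is therefore a cyclohexadienone in which C9 is a quaternary carbon, bonded to C7, C8, C2 and the oxazole ring.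

The forecaster reasoned that the oxazole ring on C9 would block a return to a phenol by tautomerization. The ring should then give up its aromatic stabilization with no compensation, and the step should be weakly exothermic or roughly thermoneutral. That should move the transition state somewhat later and the barrier higher than for an unsubstituted allyl phenyl ether. The boat arrangement was thought to add a further penalty over a chair. The forecaster expected a somewhat dissociative transition state, with O3-C5 well stretched and C9-C2 still long. The boat should also be slightly looser than a chair. Both bonds should stand roughly midway, and the forecaster concluded that the transition state would be central. From these considerations the forecaster inferred one figure for the barrier and one length for each of the two bonds.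

The calculation locates a boat saddle point with a single imaginary frequency of 260i cm-1. The new bond ends the path with a C9-C2 distance of 1.59 Å at the product end of the path, and the saddle point has a C9-C2 distance of 2.31 Å at the transition state. The forecast of 2.25 Å for C9-C2 came out 0.06 Å too short, which counts as a hit. The bond that breaks starts from an O3-C5 distance of 1.43 Å at the reactant end of the path, and the saddle point has an O3-C5 distance of 2.38 Å at the transition state. The forecast of 2.00 Å for O3-C5 came out 0.38 Å too short.

How far has each bond changed at this point? By bond order is meant the Wiberg bond order in the IAO basis, by charge the IAO charge, at B3LYP-D3(BJ)/def2-SVP. The saddle point carries a C9-C2 bond order of 0.33 at the transition state and an O3-C5 bond order of 0.16. At the oxygen and in the allyl unit stand a C7-O3 bond order of 1.55, a C5-C1 bond order of 1.60 and a C1-C2 bond order of 1.39. In the ring stand a C9-C7 bond order of 1.10, a C8-C9 bond order of 1.22 and a C7-C12 bond order of 1.15. The ring also has a C6-C8 bond order of 1.61. In terms of progress, C9-C2 stands at 36% of its change in bond order, while O3-C5 stands at 82% of its change in bond order. The two forming and breaking bonds have made 59% of their change in bond order on average, with a synchronicity of 0.61 at the transition state. The blind forecast that the transition state would be central holds: this is a central transition state. O3-C5 is further along than C9-C2 at the transition state, and the path runs in one stage. The path starts with O3 with a charge of -0.36 e at the reactant end of the path and reaches O3 with a charge of -0.45 e at the transition state. The allyl end shows C5 with a charge of -0.03 e at the reactant end of the path and then C5 with a charge of -0.17 e at the transition state.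

How high is the climb? The setting, unless another is named: electronic energy, ωB97M-V/def2-TZVP//B3LYP-D3(BJ)/def2-SVP, the gas phase, with a barrier measured from the minimum at the reactant end of the path. Between the two ends lies a 13.0 kcal/mol reaction energy between the minima at the two ends of the path, in electronic energy at ωB97M-V/def2-TZVP//B3LYP-D3(BJ)/def2-SVP in the gas phase. At this level the step is uphill, so the forecast of a weakly exothermic or roughly thermoneutral step does not hold. Turning to the medium, at B3LYP-D3(BJ)/def2-SVP, in electronic energy, a conductor-like polarizable continuum model of toluene in place of the gas phase lowers the barrier, counted from the reactant at its lowest located minimum, by 1.1 kcal/mol. For the second medium, at B3LYP-D3(BJ)/def2-SVP, in electronic energy, a conductor-like polarizable continuum model of acetonitrile in place of the gas phase lowers the barrier, counted from the reactant at its lowest located minimum, by 1.9 kcal/mol. Across the functionals, on the geometries optimised at B3LYP-D3(BJ)/def2-SVP, the saddle point's and those of the minima on both sides, the barrier in electronic energy above the minimum at the reactant end of the path in the gas phase comes to 35.6 kcal/mol at B3LYP-D3(BJ)/def2-SVP, 34.0 kcal/mol at B3LYP-D3(BJ)/def2-TZVP, 39.5 kcal/mol at PBE0-D3(BJ)/def2-SVP, 42.5 kcal/mol at ωB97X-D/def2-TZVP and 42.8 kcal/mol at ωB97M-V/def2-TZVP. The blind forecast of 37.0 kcal/mol for the barrier in electronic energy above the minimum at the reactant end of the path at ωB97M-V/def2-TZVP//B3LYP-D3(BJ)/def2-SVP in the gas phase came out 5.8 kcal/mol too low.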